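The forecaster could see the drawn structures, the list of bonds that change, the level of theory and the medium; no energy, length or bond order of the calculation was at hand. The reactant `C=[C:8]1C[N:1](O)[CH2:9][O:2]1` is a five-membered ring that holds N1, C9, O2 and C8, with a hydroxy group on N1 and an exocyclic methylene group on C8. The products are `[CH2:9]=[O:2]`, built from C9 and O2, and `C=[C:8]1C[N:1]1O`, a three-membered ring that keeps the exocyclic methylene group. To get from one side to the other, N1-C8 forms, C8-O2 breaks and C9-N1 breaks. The labelled reaction is `C=[C:8]1C[N:1](O)[CH2:9][O:2]1>>[O:2]=[CH2:9].C=[C:8]1C[N:1]1O`.

The forecaster reasoned that these changes would happen in a single cyclic reorganisation. It reasoned that the small ring of the product with its exocyclic double bond should be costly to make, so that the step should be endothermic. The forecaster thought that the hydroxy group on N1 would weaken the nucleophilic character of the nitrogen lone pair. It also thought that reaching C8 from N1 while giving up C9 would be geometrically awkward. From these points the forecaster concluded that the barrier should be that of an uncatalysed reorganisation of three bonds. The forecaster inferred from the expected endothermic course that the transition state would be late. The C9-N1 bond was expected to be well stretched there, and the N1-C8 contact was expected to be approaching the ring bond of the product.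

Geometry comes before energy. The reacting atoms N1, C8, O2 and C9 form a ring of four atoms at the saddle point. The new ring bond appears in the optimised structure as N1-C8 measuring 1.62 Å at the transition state, against N1-C8 measuring 1.39 Å at the product end of the path. The blind forecast of 1.95 Å for N1-C8 at the transition state is 0.33 Å longer than the calculated value. The bond that ties the departing carbon to nitrogen starts as C9-N1 measuring 1.44 Å at the reactant end of the path, and the saddle point has C9-N1 measuring 1.50 Å at the transition state. On this second length, the forecast of 2.05 Å for C9-N1 is 0.55 Å longer than the calculated value. The third bond is found as C8-O2 measuring 1.37 Å at the reactant end of the path and as C8-O2 measuring 1.92 Å at the transition state.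

How far each bond has come is a matter of bond orders; the bond orders are of Wiberg's kind, in the IAO basis and the charges are IAO charges, at B3LYP-D3(BJ)/def2-SVP. In these terms N1-C8 has covered 64% of the way to its product bond order at the transition state, and C8-O2 has covered 63% of the way to its product bond order. By contrast, C9-N1 has covered 17% of the way to its product bond order. The sequence on the path goes the same way: along the path N1-C8 and C8-O2 change together, and along the path C8-O2 changes before C9-N1. On average the three forming and breaking bonds stand at 48% of their change in bond order at the transition state. As to where the saddle point lies, the blind forecast that the transition state would be late does not hold: the saddle point is central.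

The remaining question is how high the saddle point stands. For the energies, what follows is electronic energy at ωB97M-V/def2-TZVP on geometries from B3LYP-D3(BJ)/def2-SVP in the gas phase wherever nothing else is named, with each barrier counted from the minimum at the reactant end of the path. The two ends of the path are separated by a reaction energy of 48.3 kcal/mol in electronic energy between the minima at the two ends of the path at ωB97M-V/def2-TZVP//B3LYP-D3(BJ)/def2-SVP in the gas phase. The climb itself is a barrier in electronic energy above the minimum at the reactant end of the path at ωB97M-V/def2-TZVP//B3LYP-D3(BJ)/def2-SVP in the gas phase that comes to 85.8 kcal/mol. The blind forecast of 52.0 kcal/mol for the barrier in electronic energy above the minimum at the reactant end of the path at ωB97M-V/def2-TZVP//B3LYP-D3(BJ)/def2-SVP in the gas phase lies 33.8 kcal/mol under the calculated value.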